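In `[CH:4]#[N+:9][CH2-:1].CC(=O)OC[C:2]1=[CH:7]CCC1>>CC(=O)OC[C@@:2]12CCC[C@@H:7]1[CH2:1][N:9]=[CH:4]2`, the bonds that have to be made are C4-C2 and C1-C7, and the drawing shows no bond that breaks. The step drawn here, read from left to right, is a 1,3-dipolar cycloaddition of a nitrile ylide to an alkene. The nitrile ylide is a chain of three atoms: C4 carries one hydrogen and a triple bond to N9, N9 carries a formal positive charge, and C1, a methylene end, carries a formal negative charge. The alkene is a cyclopentene with its double bond between C2 and C7. C2 carries the acetoxymethyl substituent and no hydrogen, C7 carries one hydrogen, and each is also bonded to a methylene of the ring. C2-C7 drops to a single bond in the product, the link between C4 and N9 stands there as a double bond, and neither formal charge remains. The new ring has five atoms, C2, C7, C1, N9 and C4, and it shares C2-C7 with the carbocycle, which also has five. C2 now bears four carbon substituents, and the product is drawn with defined configuration at C2 and C7. Nothing was optimised in a solvent model: the gas-phase geometries are kept, and the energy in such a model is computed on them as they are; the zero of every barrier is the separated molecules; every barrier here is an electronic energy at B3LYP-D3(BJ)/def2-SVP. This step's barrier is 4.3 kcal/mol in the gas phase and 5.9 kcal/mol in a conductor-like polarizable continuum model of toluene; the shift with the change of medium is +1.6 kcal/mol. Across the 166 steps counted in this class, the shift of the barrier has +1.0 kcal/mol as its median and +0.5 kcal/mol to +1.5 kcal/mol as the span of eight in ten; this step is one of the counted; it lies above that span. With a further step of the class in view, the estimate of the barrier in the conductor-like model of toluene is the value in the gas phase plus 1.0 kcal/mol; that estimate has a margin of 0.5 kcal/mol (so far does the span reach from its median); the margin is on the shift alone, not on how true the continuum model is. Carried out on this step, the rule gives 4.3 kcal/mol plus 1.0 kcal/mol, that is 5.3 kcal/mol; computed in the conductor-like model of toluene, the barrier is 5.9 kcal/mol, a distance of 0.6 kcal/mol, outside the margin; with nothing added the gap would be 1.6 kcal/mol.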